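`N#C[C:2]1(C#N)[CH2:7][N:6]1c1ccc(C2CC2)cc1`

Look at the three-membered ring and ask what sits on each of its atoms. C2 carries two cyano groups. C7 is a bare methylene end. N6 carries a benzene ring, and that ring has a cyclopropyl group at the position opposite the nitrogen. The step as drawn runs like this: `N#C[C:2]1(C#N)[CH2:7][N:6]1c1ccc(C2CC2)cc1>>N#C[C-:2](C#N)[N+:6](c1ccc(C2CC2)cc1)=[CH2:7]`. What has changed on the right? The ring is gone, C2 has a formal negative charge and N6 has a formal positive charge. Which bond has to break? C2-C7, the bond between the carbon with the two cyano groups and the methylene end. N6 and C7 stay bonded, and N6-C7 rises to a double bond. The step drawn here, read from left to right, is a ring opening of an aziridine to an azomethine ylide.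

So what is open? How high is the barrier to this opening, and where do you start counting it? Does the number stay put when you change the method? And where does the step end, above or below its start?

You need one convention in place before any energy: barriers are counted from the reactant at its lowest located minimum; unless something else is named they are given in electronic energy, in the gas phase, at ωB97M-V/def2-TZVP//B3LYP-D3(BJ)/def2-SVP. The ring opening faces a 32.0 kcal/mol barrier in electronic energy above the reactant at its lowest located minimum at ωB97M-V/def2-TZVP//B3LYP-D3(BJ)/def2-SVP in the gas phase.

From where do you count? One molecule reacts here, so the zero is that molecule at its lowest located minimum. The path also has a minimum at its reactant end, and that is a starting point of its own. Counted from there, the step has a 32.0 kcal/mol barrier in electronic energy above the minimum at the reactant end of the path at ωB97M-V/def2-TZVP//B3LYP-D3(BJ)/def2-SVP in the gas phase.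

Now keep the geometries and change the level. What does each level give? On the geometries optimised at B3LYP-D3(BJ)/def2-SVP, the saddle point's and those of the minima on both sides, the barrier in electronic energy above the reactant at its lowest located minimum in the gas phase comes to 24.0 kcal/mol at B3LYP-D3(BJ)/def2-SVP, 24.6 kcal/mol at B3LYP-D3(BJ)/def2-TZVP, 30.1 kcal/mol at ωB97X-D/6-311+G(d,p), 29.6 kcal/mol at ωB97X-D/def2-SVP and 32.0 kcal/mol at ωB97M-V/def2-TZVP.

Take the level of the geometries as your reference and go through the changes one at a time. Start with the change that keeps the functional. Going from B3LYP-D3(BJ)/def2-SVP to B3LYP-D3(BJ)/def2-TZVP//B3LYP-D3(BJ)/def2-SVP, in electronic energy in the gas phase, moves the barrier, counted from the reactant at its lowest located minimum, by 0.6 kcal/mol, which counts as about the same. Now change the functional and keep the basis set. Going from B3LYP-D3(BJ)/def2-SVP to ωB97X-D/def2-SVP//B3LYP-D3(BJ)/def2-SVP, in electronic energy in the gas phase, raises the barrier, counted from the reactant at its lowest located minimum, by 5.6 kcal/mol. Then change both. Going from B3LYP-D3(BJ)/def2-SVP to ωB97X-D/6-311+G(d,p)//B3LYP-D3(BJ)/def2-SVP, in electronic energy in the gas phase, raises the barrier, counted from the reactant at its lowest located minimum, by 6.1 kcal/mol.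

Where does the step lead? The step has a reaction energy in electronic energy between the minima at the two ends of the path at B3LYP-D3(BJ)/def2-SVP in the gas phase that comes to -2.4 kcal/mol. The same step shows a reaction energy in electronic energy between the minima at the two ends of the path at ωB97M-V/def2-TZVP//B3LYP-D3(BJ)/def2-SVP in the gas phase that comes to 5.7 kcal/mol.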